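Note to self on this one. The forecaster could see the structures, the bonds that change, the level of theory, the medium and what was asked. Every number of the calculation stayed hidden from it. The drawn reaction is `c1csc(/[CH:7]=[CH:9]/[CH:6]=[CH2:3])c1.FC[CH:8]=[O:1]>>FC[C@H:8]1[C@H:7](c2cccs2)[CH:9]=[CH:6][CH2:3][O:1]1`. As drawn, from left to right, this step is a hetero-Diels-Alder reaction of a diene with a heterodienophile. Partner A is `[CH2:3]=[CH:6]/[CH:9]=[CH:7]/c1cccs1`, which bears C3, C6, C7 and C9, and partner B is `[O:1]=[CH:8]CF`, which bears O1 and C8.

Reading the drawing first. The thiophene ring hangs on C7 and the fluoromethyl group on C8. C7-C8 forms and C3-O1 forms, so a ring of six atoms closes through O1, C3, C6, C9, C7 and C8. C8-O1 drops to a single bond, C7-C9 and C6-C3 drop to single bonds, and C9-C6 rises to a double bond.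

Now the forecast. The forecaster reasoned that the thiophene ring would raise the occupied frontier orbital of partner A. It reasoned that the fluoromethyl group would lower the empty orbital of partner B. The forecaster expected C8 to act as the electrophilic site. It expected C7 to be the atom where positive charge in the diene would be best stabilised by the ring. The forecaster thought C7-C8 should therefore be well advanced at the transition state. It argued that oxygen would be a poor acceptor of partial bonding, and it expected the C3-O1 contact to stay long. The forecaster judged that the transition state would be central overall, with one bond well formed and the other partial. For the barrier, the forecaster thought the carbonyl of partner B would be reluctant to react. It reasoned that joining two molecules would cost considerable entropy in free energy, and it expected this cost to outweigh the help from the ring and the fluorine.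

On to the calculation, contact by contact. The optimised transition state has C7-C8 at 2.17 Å at the transition state. The forecast of 2.05 Å for C7-C8 proved 0.12 Å too short, which counts as a hit. For the carbon-oxygen contact, the same structure has C3-O1 at 1.91 Å. The forecast of 2.35 Å for C3-O1 proved 0.44 Å too long. For scale, the finished bonds stand as C7-C8 at 1.55 Å at the product end of the path and C3-O1 at 1.41 Å.

A definition for the next part: by bond order is meant the Wiberg bond order in the IAO basis, by charge the IAO charge, at B3LYP-D3(BJ)/def2-SVP. Inside partner A, the transition state shows a C7-C9 bond order of 1.36 at the transition state, a C9-C6 bond order of 1.47 and a C6-C3 bond order of 1.39. Over in partner B, the carbonyl shows a C8-O1 bond order of 1.43. And the two new bonds? The bond order of C7-C8 at the transition state, 0.40, and that of C3-O1, 0.43, are about the same. C7-C8 stands at 41% of its change in bond order at the transition state, and C3-O1 stands at 45% of its change in bond order. The two forming bonds have made 43% of their change in bond order on average. The blind forecast that the transition state would be central holds: the saddle point is central. Along the path the bonds change in one stage.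

Next, the electrons. Partner A has given up 0.18 e of charge at the transition state, and partner B has taken up 0.18 e of charge at the transition state. The frontier orbitals of the two partners go with this: the gap from the HOMO of partner A to the LUMO of partner B at B3LYP-D3(BJ)/def2-SVP, 4.3 eV, is smaller than the gap from the HOMO of partner B to the LUMO of partner A at B3LYP-D3(BJ)/def2-SVP, 5.7 eV.

Energies come last in these notes. What follows is free energy (low modes after Grimme, 1 atm) at ωB97M-V/def2-TZVP on geometries from B3LYP-D3(BJ)/def2-SVP in the gas phase, with each barrier counted from the separated molecules, wherever nothing else is named. The path computed for this step runs through the exo saddle point. The step as a whole comes with a -4.1 kcal/mol reaction energy between the separate, relaxed molecules of the two sides, in free energy (low modes after Grimme, 1 atm) at ωB97M-V/def2-TZVP//B3LYP-D3(BJ)/def2-SVP in the gas phase. To see where the energy goes, take the two partners apart at the saddle point. The electronic distortion energy of partner A at B3LYP-D3(BJ)/def2-SVP in the gas phase, 27.0 kcal/mol, is larger than that of partner B, 13.2 kcal/mol. The 27.0 kcal/mol of electronic energy to distort partner A, the 13.2 kcal/mol of electronic energy to distort partner B and the electronic interaction energy of -19.0 kcal/mol between them add up to the barrier of 21.2 kcal/mol in electronic energy above the separated molecules at B3LYP-D3(BJ)/def2-SVP in the gas phase. In the end the step faces a barrier that comes to 43.7 kcal/mol above the separated molecules, in free energy (low modes after Grimme, 1 atm) at ωB97M-V/def2-TZVP//B3LYP-D3(BJ)/def2-SVP in the gas phase. The blind forecast of 28.0 kcal/mol for the barrier in free energy (low modes after Grimme, 1 atm) above the separated molecules at ωB97M-V/def2-TZVP//B3LYP-D3(BJ)/def2-SVP in the gas phase proved 15.7 kcal/mol too low.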